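The bonds that have to be made and broken stand in `COc1cccc([CH2:2][CH2:1][S@@:4](C)=[O:6])c1>>COc1cccc([CH:2]=[CH2:1])c1.C[S:4][OH:6]`. H2-O6 forms. H2-C2 breaks. C1-S4 breaks. As drawn, from left to right, this step is a sulfoxide syn elimination. The left side is one molecule, `COc1cccc([CH2:2][CH2:1][S@@:4](C)=[O:6])c1`: a benzene ring with a methoxy group and, meta to it, a two-carbon chain ending in a sulfoxide. C2 is the chain carbon attached to the ring, and it bears two hydrogens, one of them H2. C1 is the methylene between C2 and S4. Neither C1 nor C2 carries any group beyond the ring, the sulfur and these hydrogens. S4 carries C1, a methyl group and a doubly bonded O6, and the drawing specifies its configuration. The right side has two molecules. One is `[CH2:1]=[CH:2]c1cccc(OC)c1`, a styrene with the methoxy group meta to the vinyl group: C2-C1 rises to a double bond, C2 bears one hydrogen, and C1 is a terminal methylene. The other is `C[S:4][OH:6]`, methanesulfenic acid, in which O6 carries the former H2 and is singly bonded to S4, and S4 carries the methyl group. Only the level of the energy changes: the geometries are those of B3LYP-D3(BJ)/def2-SVP; the comparison is of electronic energies in the gas phase; by reaction energy is meant the difference between the separate, relaxed molecules of the two sides. This step's reaction energy reads 16.9 kcal/mol at M06-2X/def2-TZVP and 19.1 kcal/mol at ωB97M-V/def2-TZVP: a shift of +2.2 kcal/mol. Among the 87 steps counted for this class, the median shift is +1.9 kcal/mol, with eight of ten between +1.5 kcal/mol and +2.3 kcal/mol; this step, one of those counted, lies inside that span. For a further step of this class, the class's rule gives its reaction energy at ωB97M-V/def2-TZVP as the one at M06-2X/def2-TZVP plus 1.9 kcal/mol, with a margin of 0.4 kcal/mol (how far the span above reaches from its median); the margin tells how well the one level can stand in for the other in this class, not how accurate either is. For this step the rule yields 16.9 kcal/mol plus 1.9 kcal/mol, that is 18.8 kcal/mol, where ωB97M-V/def2-TZVP gives 19.1 kcal/mol; 0.3 kcal/mol apart, inside the margin.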